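`Cl[C:8]#[N+:2][N-:9]c1ccccc1.N#Cc1cccc([C:3]#[CH:6])c1`

Reading the drawing, chlorine sits on C8 and a phenyl ring on N9 in `Cl[C:8]#[N+:2][N-:9]c1ccccc1`, while in `N#Cc1cccc([C:3]#[CH:6])c1` C6 carries a hydrogen and C3 carries a phenyl ring with a cyano group meta to the alkyne. The whole step as drawn: `Cl[C:8]#[N+:2][N-:9]c1ccccc1.N#Cc1cccc([C:3]#[CH:6])c1>>N#Cc1cccc(-[c:3]2[n:9](-c3ccccc3)[n:2][c:8](Cl)[cH:6]2)c1`. As drawn, from left to right, this step is a 1,3-dipolar cycloaddition of a nitrile imine to an alkyne.

Left side, the nitrile imine: its chain runs C8, N2, N9, with C8-N2 drawn as a triple bond, a formal plus charge on N2 and a formal minus charge on N9. The two chain ends, C8 and N9, are the atoms that take new bonds. The other reactant is a terminal alkyne, with C6 as the end carbon, C3 as the internal carbon and C6-C3 drawn as a triple bond. The right side is one neutral molecule, a pyrazole, and it holds every atom of both reactants. Its ring has five atoms: C3, N9, N2, C8, C6. Two bonds are new there. C8-C6 forms between the chlorine-bearing carbon and the hydrogen-bearing alkyne end, and N9-C3 forms between the phenyl-bearing nitrogen and the aryl-bearing alkyne carbon. The two aryl groups therefore stand on neighbouring ring atoms. On the product side C8-N2 and C6-C3 are ring bonds, neither of them triple, and both formal charges are gone.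

For both reaction energies the reactant side's energy is taken off the product side's: a difference between the separate, relaxed molecules of the two sides; the geometries, the harmonic frequencies and the energies all come from one level, B3LYP-D3(BJ)/def2-SVP in the gas phase; throughout this class two molecules become one; each species counts as an ideal gas at 1 atm, 298.15 K. The electronic reaction energy of this step, -111.9 kcal/mol, becomes -92.4 kcal/mol in free energy: the correction amounts to +19.5 kcal/mol. Two molecules end as one, so free motion has turned into vibration: the entropy term alone comes to +15.4 kcal/mol; the rest of the correction, +4.1 kcal/mol, is zero-point energy and thermal enthalpy. For the 22,021 computed steps of whatever class in which two molecules become one, the largest with 28 non-hydrogen atoms, the median of the corrections is +18.1 kcal/mol and four in five fall between +16.1 kcal/mol and +19.7 kcal/mol; for a step whose class is not counted, that gives: electronic reaction energy plus 18.1 kcal/mol, margin 2.0 kcal/mol. That margin comes from the classes counted, most of them cycloadditions, and does not hold for every class: many steps that join two molecules add only about 15 kcal/mol. In this class by itself 384 steps are counted: a median correction of +20.0 kcal/mol, with four in five from +18.5 kcal/mol to +21.5 kcal/mol; this step's own correction lies inside that range. The class's rule gives a further step's reaction energy in free energy as its electronic reaction energy plus 20.0 kcal/mol, give or take 1.5 kcal/mol (how far that range reaches from its median); it is the correction's spread that the margin measures: how accurate the reaction energy is at this level is another matter. The coarser rule, worked on this step, gives -93.8 kcal/mol where the calculation has -92.4 kcal/mol: 1.4 kcal/mol apart, inside the coarser rule's margin of 2.0 kcal/mol. The class's rule on this step: -111.9 kcal/mol plus 20.0 kcal/mol gives -91.9 kcal/mol, 0.5 kcal/mol from the computed -92.4 kcal/mol, inside the class's margin of 1.5 kcal/mol; on this step the class's rule is the closer of the two.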